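`O=[C:3]=[CH:2]F.C[CH:6]=[O:5]>>C[C@@H:6]1[C@@H:2](F)[C:3](=O)[O:5]1`

`O=[C:3]=[CH:2]F.COC(=O)[CH:6]=[O:5]>>COC(=O)[C@@H:6]1[C@@H:2](F)[C:3](=O)[O:5]1`

Each of the two reactions drawn here, read from left to right, is a [2+2] cycloaddition of a ketene with a carbonyl compound to a beta-lactone.

In the methyl member and the methoxycarbonyl member alike, the ketene partner is fluoroketene: C3 is the central carbon of its cumulated chain, doubly bonded to its own oxygen and to C2, and C2 carries one fluorine and one hydrogen. The carbonyl partner in each offers an aldehyde group, with C6 doubly bonded to O5 and carrying one hydrogen. Two bonds form in both reactions: C2-C6 joins the fluorine-bearing carbon of the ketene to the aldehyde carbon, and C3-O5 joins the central ketene carbon to the aldehyde oxygen. C2-C3 drops to a single bond, and C6-O5 drops to a single bond. The oxygen on C3 stays outside the new ring as a carbonyl oxygen. The one change lies in the group on C6: a methyl group in the methyl member, whose partner is acetaldehyde, and a methoxycarbonyl group in the methoxycarbonyl member, whose partner is methyl glyoxylate. This group sits directly on a reacting atom, C6, which gains a bond in C2-C6. Each product is a four-membered lactone. Its ring runs C2, C3, O5, C6, with fluorine on C2 and the varied group on C6.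

The numbers compared are electronic energies in the gas phase; one set of geometries, from B3LYP-D3(BJ)/def2-SVP, serves both levels; either member's barrier starts from the separated molecules; which barrier is the lower is said only for gaps over 1.0 kcal/mol.

The methyl member's barrier stands at 7.6 kcal/mol and the methoxycarbonyl member's at 6.1 kcal/mol at B3LYP-D3(BJ)/def2-SVP; the methoxycarbonyl member's is the lower by 1.5 kcal/mol.

The methyl member comes to a barrier of 9.6 kcal/mol at B3LYP-D3(BJ)/def2-TZVP, the methoxycarbonyl member to one of 8.4 kcal/mol: the methoxycarbonyl member has the lower one, by 1.2 kcal/mol.

The barriers move by +2.0 kcal/mol for the methyl member and by +2.3 kcal/mol for the methoxycarbonyl member between B3LYP-D3(BJ)/def2-SVP and B3LYP-D3(BJ)/def2-TZVP; with its sign, as the methoxycarbonyl member's barrier less the methyl member's, the gap reads -1.5 kcal/mol and then -1.2 kcal/mol: a move of 0.3 kcal/mol.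

Across 461 counted pairs of 357 reactions in this class, a single barrier moves by a median of 2.8 kcal/mol, the gap of a pair by a median of 0.4 kcal/mol, signs left aside; eight of ten gaps keep within 0.8 kcal/mol; 338 of the pairs have a gap that is called at B3LYP-D3(BJ)/def2-SVP: at B3LYP-D3(BJ)/def2-TZVP the order is kept in 323 of these, turned round in none and too close to call in 15; this pair is one of those counted.

As for a further pair of this class, the gap at B3LYP-D3(BJ)/def2-TZVP is usually found within 0.8 kcal/mol of the gap at B3LYP-D3(BJ)/def2-SVP; a barrier by itself moves by 2.8 kcal/mol in the median, at least twice as far as a gap (0.4 kcal/mol); these numbers are on the change of level alone, not on how true either level is.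

The gap of this pair moves by 0.3 kcal/mol, which lies within the 0.8 kcal/mol of eight in ten; and the order stands: the lower barrier is the methoxycarbonyl member's at B3LYP-D3(BJ)/def2-SVP and at B3LYP-D3(BJ)/def2-TZVP.

How often such an estimate holds was counted on some computed cases of the class; for further cases it may hold less often.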